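Groups at the reacting atoms, as drawn in `c1cc([N+:8]([CH-:6][CH:5]=[CH2:9])=[CH2:7])ccn1>>c1cc([N:8]2[CH:6]=[CH:5][CH2:9][CH2:7]2)ccn1`: N8 bears three substituents, namely a pyridine ring joined through the carbon opposite the ring nitrogen, the methylene end C7, and C6, a carbon with one hydrogen. C6 in turn carries a vinyl group, made up of C5 and its methylene end C9.

The step drawn here, read from left to right, is a 1,5-electrocyclisation of a C-vinyl azomethine ylide.

The reactant is neutral overall, with a formal plus on N8 and a formal minus on the neighbouring C6. C7 and C9 each hold two hydrogens, and each is doubly bonded in the drawing, C7 to N8 and C9 to C5. The one new bond, C7-C9, forms between these two ends. N8-C7 drops to a single bond. C5-C9 drops to a single bond. C6-C5 rises to a double bond. The product is a five-membered ring running N8, C6, C5, C9, C7 and back to N8, and no atom in it carries a formal charge.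

All barriers rest on electronic energies from B3LYP-D3(BJ)/def2-SVP; a barrier is counted from the reactant at its lowest located minimum; nothing was optimised in a solvent model: the gas-phase geometries are kept, and the energy in such a model is computed on them as they are. In a conductor-like polarizable continuum model of acetonitrile this step's barrier is 7.8 kcal/mol; in the SMD (solvation model based on density) continuum model of acetonitrile it is 7.3 kcal/mol; that makes a shift of -0.5 kcal/mol. Across the 169 steps counted in this class, the barrier shifts by a median of -0.5 kcal/mol, in eight of ten steps by -0.6 kcal/mol to -0.3 kcal/mol; this step belongs to those counted and lies within that span. When a further step of the class is taken up, the barrier in the conductor-like model of acetonitrile less 0.5 kcal/mol serves as the estimate of the one in the SMD model of acetonitrile, plus or minus 0.2 kcal/mol (so far does the span reach from its median); such a margin leaves each model's own error aside. For the step at hand, 7.8 kcal/mol less 0.5 kcal/mol gives 7.3 kcal/mol, the very value computed in the SMD model of acetonitrile, to the tenth; without the 0.5 kcal/mol of the rule the gap is 0.5 kcal/mol.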